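The first thought on seeing the structures goes to where each atom ends up: `CSC(=S)O[C@H](C)[CH2:5][CH2:9][O:2][C:6](C)=[O:8]>>CSC(=S)O[C@H](C)[CH:5]=[CH2:9].C[C:6](=[O:2])[OH:8]`.

The step drawn here, read from left to right, is an ester pyrolysis (syn elimination of an acid from a carboxylic or carbonic ester).

On the left, C9 carries the acetate through O2, and the neighbouring C5 carries H5. The carbonyl oxygen O8 of the acetate is bonded to C6 alone. On the right stand an alkene and acetic acid. H5-O8 forms, while H5-C5 and C9-O2 break. C5-C9 rises to a double bond, O2-C6 rises to a double bond, and C6-O8 drops to a single bond. The reacting atoms C5, H5, O8, C6, O2 and C9 form a ring of six atoms.

How high should the climb be? The forecaster reasoned that the cost would come mainly from stretching C9-O2 and H5-C5. It expected the new bond to O8 and the developing double bond to pay back that investment afterwards. The forecaster argued that the acetate would leave from a primary carbon, the least favourable case for loosening a carbon-oxygen bond. It judged that this substrate would gain less than a secondary or tertiary acetate would. The forecaster concluded that a single figure should stand for the barrier in free energy.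

What should the transition state look like? The forecaster pictured C9-O2 as clearly extended at that point. It expected H5 to stand between C5 and O8, and it put a definite figure on the new H5-O8 bond. The forecaster judged that the structure should sit neither clearly early nor clearly late, and that it should count as central.

What does the saddle point itself hold? The calculation finds a single imaginary frequency of 1628i cm-1. The path runs in one stage. In the mode itself, H5-O8 makes up 48% of the stretching of the three forming and breaking bonds in the imaginary mode, and H5-C5 makes up 51% of the stretching of the three forming and breaking bonds in the imaginary mode. C9-O2 makes up 1% of the stretching of the three forming and breaking bonds in the imaginary mode.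

How far has the leaving oxygen moved from C9? The path opens with C9-O2 at 1.43 Å at the reactant end of the path. The optimised transition state has C9-O2 at 1.88 Å at the transition state. The forecast of 2.05 Å for C9-O2 is 0.17 Å longer than the calculated value.

And the hydrogen in transit? It starts with H5-C5 at 1.10 Å at the reactant end of the path, against H5-C5 at 1.38 Å at the transition state. The new bond ends with H5-O8 at 0.98 Å at the product end of the path. The computed saddle point places H5-O8 at 1.23 Å at the transition state. The forecast of 1.30 Å for H5-O8 is 0.07 Å longer than the calculated value and counts as a hit.

Where does the transition state stand as a whole? By bond order is meant the Wiberg bond order in the IAO basis, by charge the IAO charge, at B3LYP-D3(BJ)/def2-SVP. Around the ring, the saddle point shows a C5-C9 bond order of 1.32 at the transition state, an O2-C6 bond order of 1.44 and a C6-O8 bond order of 1.40. The moving hydrogen carries 0.15 e on H5 at the reactant end of the path and 0.29 e on H5 at the transition state. Its old partner carries -0.25 e on C5 at the reactant end of the path and -0.36 e on C5 at the transition state. The three bonds that form and break come next. H5-O8 stands at 52% of its change in bond order, H5-C5 stands at 57% of its change in bond order, and C9-O2 stands at 50% of its change in bond order. On average the three forming and breaking bonds stand at 53% of their change in bond order, with a synchronicity of 0.96 at the transition state. The blind forecast that the transition state would be central holds: this is a central transition state.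

What does the step cost? Energies are given in free energy (low modes after Grimme, 1 M) at PBE0-D3(BJ)/def2-TZVP//B3LYP-D3(BJ)/def2-SVP in the gas phase, unless something else is named, and a barrier is counted from the minimum at the reactant end of the path. The two ends of the path stand apart by a reaction energy of 10.5 kcal/mol in free energy (low modes after Grimme, 1 M) between the minima at the two ends of the path at PBE0-D3(BJ)/def2-TZVP//B3LYP-D3(BJ)/def2-SVP in the gas phase. Going from the gas phase to the SMD (solvation model based on density) continuum model of acetonitrile at B3LYP-D3(BJ)/def2-SVP, in electronic energy, moves the barrier, counted from the reactant at its lowest located minimum, by 0.7 kcal/mol, which counts as about the same. Going from the gas phase to the SMD (solvation model based on density) continuum model of toluene at B3LYP-D3(BJ)/def2-SVP, in electronic energy, moves the barrier, counted from the reactant at its lowest located minimum, by 0.4 kcal/mol, which counts as about the same. The barrier in free energy (low modes after Grimme, 1 M) above the minimum at the reactant end of the path in the gas phase, always with the saddle point and the minima on both sides as optimised at B3LYP-D3(BJ)/def2-SVP, comes to 42.3 kcal/mol at B3LYP-D3(BJ)/def2-SVP, 49.6 kcal/mol at M06-2X/6-31G(d), 45.3 kcal/mol at ωB97M-V/def2-TZVP, 46.0 kcal/mol at ωB97X-D/6-311+G(d,p) and 43.1 kcal/mol at PBE0-D3(BJ)/def2-TZVP. The blind forecast of 46.0 kcal/mol for the barrier in free energy (low modes after Grimme, 1 M) above the minimum at the reactant end of the path at PBE0-D3(BJ)/def2-TZVP//B3LYP-D3(BJ)/def2-SVP in the gas phase lies 2.9 kcal/mol over the calculated value.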